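Trust nothing yet but the drawing: `CC(=O)O[C:8]1=[CH:9][CH:4]=[C:2](C)[CH2:3][S:10](=O)(=O)[CH2:1]1>>CC(=O)O[C:8](/[CH:9]=[CH:4]\[C:2](C)=[CH2:3])=[CH2:1].O=[S:10]=O`. The reactant is a seven-membered ring that holds one sulfur, S10, and six carbons. The sulfur carries two oxygens and is bonded to two methylene carbons, C1 and C3. C1 has C8 as its neighbour, and C8 bears the acetoxy group. C3 has C2 as its neighbour, and C2 bears the methyl group. So the two carbons on S10 stand next to different substituents. Inside the ring, C8 is doubly bonded to C9 and C2 to C4, and C9 and C4 are joined by a single bond.

As drawn, from left to right, this step is a cheletropic loss of sulfur dioxide from a 2,7-dihydrothiepine 1,1-dioxide to a hexa-1,3,5-triene whose middle double bond is cis along the chain.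

Two bonds break, C3-S10 and C1-S10, and the sulfur leaves with both its oxygens. In the drawing, C3-C2 rises to a double bond, C4-C9 rises to a double bond and C8-C1 rises to a double bond; C2-C4 drops to a single bond and C9-C8 drops to a single bond. The acetoxy group stays on C8 and the methyl group on C2. That much is bookkeeping, and the path is still to be seen.

Read every energy as electronic energy at B3LYP-D3(BJ)/def2-SVP in the gas phase unless the sentence names something else, and every barrier as measured from the minimum at the reactant end of the path. Also, bond orders are Wiberg bond orders in the IAO basis.

Look at S10 and its two carbons. How far from S10 do C3 and C1 stand partway up the climb? The point at 26% of the stretch of the path in which the bonds change has an electronic energy at B3LYP-D3(BJ)/def2-SVP in the gas phase of 13.7 kcal/mol above the minimum at the reactant end of the path, with 1.90 Å for C3-S10 (bond order 0.67), 2.24 Å for C1-S10 (0.46).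

Two sulfur bonds, one question: which of C1-S10 and C3-S10 changes first? Along the path C1-S10 changes before C3-S10. In numbers, C1-S10 is half changed at 36% of the stretch of the path in which the bonds change, and C3-S10 is half changed at 55% of that stretch. Along the path the bonds change in one stage.

And where on the path does the transition state lie? 53% of the stretch of the path in which the bonds change lies before the transition state, and judged by how far the bond changes have come, the transition state is late. Which of the two bonds has come further there? At the transition state, C1-S10 is further along than C3-S10. How high is the climb to that transition state? The path carries a 19.1 kcal/mol barrier at B3LYP-D3(BJ)/def2-SVP in the gas phase, in electronic energy, above the minimum at the reactant end of the path, set beside a 35.8 kcal/mol barrier at ωB97M-V/def2-TZVP//B3LYP-D3(BJ)/def2-SVP in the gas phase, in electronic energy, above the minimum at the reactant end of the path.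

Past it, how far from S10 are C3 and C1? The point at 74% of the stretch of the path in which the bonds change has an electronic energy at B3LYP-D3(BJ)/def2-SVP in the gas phase of 16.5 kcal/mol above the minimum at the reactant end of the path, with 2.41 Å for C3-S10 (bond order 0.21), 2.73 Å for C1-S10 (0.07). The path goes on beyond the point at 74% of that stretch: the energy there is still 5.6 kcal/mol above the minimum at the product end of the path. The calculation gives a 10.9 kcal/mol reaction energy at B3LYP-D3(BJ)/def2-SVP in the gas phase, in electronic energy, between the minima at the two ends of the path. B3LYP-D3(BJ)/def2-SVP puts this step's reaction energy too low: on the same geometries ωB97M-V/def2-TZVP gives +21.2 kcal/mol.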